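What can be read off the drawings before any number is asked for? In `CO[B:4](OC)[CH2:9]/[CH:8]=[CH:5]/Cl` the boron B4 carries two methoxy groups and the methylene carbon C9. C9 is joined to C8, and C8 is doubly bonded to C5, the carbon that bears the chlorine. In `C=C[CH:6]=[O:7]` the aldehyde carbon C6 carries a vinyl group and is doubly bonded to O7. The product is `C=C[C@@H:6]([C@H:5](Cl)[CH:8]=[CH2:9])[O:7][B:4](OC)OC`. Comparing the two sides, C5-C6 forms, B4-O7 forms and C9-B4 breaks. C8-C9 rises to a double bond, C5-C8 drops to a single bond, and O7-C6 drops to a single bond. The reacting atoms make a ring of six at the transition state, in a chair shape.

What would one expect from this alone? The forecaster reasoned that boron keeps its appetite for electrons despite its two alkoxy groups, and it reasoned that the carbonyl oxygen would bind to it at small cost. It therefore expected the boron-oxygen contact to change before the carbon-carbon bond. The forecaster thought that the chlorine would pull density from the attacking carbon, and that the vinyl group would dull the aldehyde carbon. Both effects should push the barrier up, while the forecaster judged that a cyclic event without charge separation would keep it in check. The forecaster pictured the carbon-boron bond giving way smoothly while the carbon-carbon bond tightens, so that no intermediate should appear. It expected a transition state placed midway between complex and product.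

Before any number can be weighed, its terms have to be fixed. On the energies, barriers are counted from the complex of the two partners; unless something else is named they are given in electronic energy, in the gas phase, at B3LYP-D3(BJ)/def2-SVP. On the bonding measures, by bond order is meant the Wiberg bond order in the IAO basis, by charge the IAO charge.

Where do the three bonds stand at the reactant end? The calculation finds that at 1% of the stretch of the path in which the bonds change the electronic energy at B3LYP-D3(BJ)/def2-SVP in the gas phase is 2.5 kcal/mol above the complex of the two partners, with C5-C6 at 2.93 Å (bond order 0.02), B4-O7 at 2.19 Å (0.17), C9-B4 at 1.61 Å (0.90).

The next thing to look at is the top of the profile, and again the same three distances. There, at 61% of that stretch the energy is 9.9 kcal/mol, with C5-C6 at 2.20 Å (bond order 0.35), B4-O7 at 1.51 Å (0.75), C9-B4 at 1.82 Å (0.56). A sceptic asks whether this is truly the summit: the transition state comes at 61% of the stretch of the path in which the bonds change.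

How high is it, then? The path's own level yields a barrier in electronic energy above the complex of the two partners at B3LYP-D3(BJ)/def2-SVP in the gas phase that comes to 9.9 kcal/mol. A second look at the same geometries brings a barrier in electronic energy above the complex of the two partners at ωB97M-V/def2-TZVP//B3LYP-D3(BJ)/def2-SVP in the gas phase that comes to 14.1 kcal/mol. As to the height, the blind forecast of 14.0 kcal/mol for the barrier in electronic energy above the complex of the two partners at B3LYP-D3(BJ)/def2-SVP in the gas phase lies 4.1 kcal/mol over the calculated value.

Which bond moves at which point of the path? For the boron-oxygen contact, B4-O7 reaches half of its change at 43% of the stretch of the path in which the bonds change. For the carbon-carbon bond, C5-C6 reaches half of its change at 67% of that stretch. On the sequence: the blind forecast that B4-O7 would change before C5-C6 along the path holds: along the path B4-O7 changes before C5-C6. And the bond that breaks? Along the path C9-B4 and C5-C6 change together.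

Is there any stop on the way? The blind forecast that the path would run in one stage holds: the path runs in one stage.

Concerning the place of the saddle point, the forecast that the transition state would be central holds: judged by how far the bond changes have come, the transition state is central.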